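Which bonds change in this step, and what do two kinds of calculation give for its barrier?

Look at what sits on the reacting atoms in the reaction as drawn: `C/[N:7]=[CH:6]/[CH:4]=[C:1](/C(F)F)[O:9][SiH:3](C)C>>C[N:7](/[CH:6]=[CH:4]\[C:1](C(F)F)=[O:9])[SiH:3](C)C`. Si3 carries one hydrogen and two methyl groups and is bonded to O9. O9 stands on C1, which also bears a difluoromethyl group and a double bond to C4. N7 carries a methyl group and a double bond to C6, and C6 is joined to C4 by a single bond. C6 and C4 each carry one hydrogen.

As drawn, from left to right, this step is a 1,5-shift of a silyl group from oxygen to nitrogen.

N7-Si3 forms and O9-Si3 breaks. Along the chain, N7-C6 drops to a single bond, C6-C4 rises to a double bond, C4-C1 drops to a single bond and C1-O9 rises to a double bond. The product is a ketone: O9 is now bonded to C1 alone, and N7 bears the methyl group, Si3 and C6.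

Geometries from B3LYP-D3(BJ)/def2-SVP; on them electronic energies in the gas phase, barriers from the reactant at its lowest located minimum. From B3LYP/def2-SVP to B3LYP-D3(BJ)/def2-SVP this step's barrier goes from 5.9 kcal/mol to 4.4 kcal/mol: by -1.5 kcal/mol. Its class, 38 steps computed alike, has a median of -1.7 kcal/mol for that change, with eight of ten from -4.1 kcal/mol to -1.0 kcal/mol: this step lies inside that span. The class's median move, -1.7 kcal/mol, is smaller than the allowance, so it is the allowance that counts; the B3LYP-D3(BJ)/def2-SVP barrier of a next step computed alike is estimated from its B3LYP/def2-SVP barrier by adding the class's median, and 2.4 kcal/mol is the allowance: of the steps counted, eight of ten or more bear that out. Taken as it is, this step's barrier at B3LYP/def2-SVP misses the one at B3LYP-D3(BJ)/def2-SVP by 1.5 kcal/mol; the sum with the median is 4.2 kcal/mol, 0.2 kcal/mol the distance left: within the allowance. This step is itself among the 38 steps counted.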